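On seeing `[CH2:8]=[C:5]([CH2:3][O:9][C:7](=[CH2:1])OC)OC(F)(F)F` and `[CH2:3]=[C:5]([CH2:8][CH2:1][C:7](=[O:9])OC)OC(F)(F)F`, the forecaster pictured six atoms, O9, C3, C5, C8, C1 and C7, working as one cyclic array. The drawn structures show what has to happen. C1-C8 forms and O9-C3 breaks. C7-O9 rises to a double bond, and so does C3-C5. C1-C7 drops to a single bond, as does C5-C8. A methoxy group stands on C7 and a trifluoromethoxy group on C5.

What would the two groups do to the barrier? The forecaster reasoned that the lone pair of the methoxy oxygen would feed the developing carbonyl group at C7, and it reasoned that this should bring the barrier down against that of an allyl vinyl ether without substituents. The forecaster thought that the trifluoromethoxy group on C5 would count for little, since C5 takes part in neither the forming nor the breaking bond. At best it expected a slight acceleration from that group.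

How would the saddle point look? The forecaster argued that the methoxy group should push the transition state toward dissociative character, so that the breaking carbon-oxygen bond would be stretched further than in the parent case. The forming carbon-carbon bond was expected to be still long, and to be the longer of the two. On the position along the path, the forecaster concluded that the transition state would be central.

The optimised saddle point is a chair in which the reacting atoms form a ring of six, and it carries a single imaginary frequency of 529i cm-1. The new carbon-carbon contact comes out with C1-C8 measuring 2.40 Å at the transition state, on its way to C1-C8 measuring 1.54 Å at the product end of the path. The blind forecast of 2.30 Å for C1-C8 at the transition state came out 0.10 Å too short, which counts as a hit.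

The next question is the carbon-oxygen bond. The path starts with O9-C3 measuring 1.43 Å at the reactant end of the path, and the saddle point has O9-C3 measuring 1.82 Å at the transition state. For this distance, the forecast of 2.18 Å for O9-C3 came out 0.36 Å too long.

How high is the climb? A word on conventions: unless something else is named, an energy here is an electronic energy at ωB97M-V/def2-TZVP on geometries from B3LYP-D3(BJ)/def2-SVP in the gas phase, and a barrier is counted from the reactant at its lowest located minimum. With several functionals tried, on the geometries optimised at B3LYP-D3(BJ)/def2-SVP, the saddle point's and those of the minima on both sides, the barrier in electronic energy above the reactant at its lowest located minimum in the gas phase comes to 22.0 kcal/mol at B3LYP-D3(BJ)/def2-SVP, 21.4 kcal/mol at B3LYP/6-31G(d), 24.1 kcal/mol at PBE0-D3(BJ)/def2-SVP, 25.2 kcal/mol at ωB97X-D/6-311+G(d,p) and 26.0 kcal/mol at ωB97M-V/def2-TZVP. The blind forecast of 24.5 kcal/mol for the barrier in electronic energy above the reactant at its lowest located minimum at ωB97M-V/def2-TZVP//B3LYP-D3(BJ)/def2-SVP in the gas phase came out 1.5 kcal/mol too low, which counts as a hit.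

Does a surrounding medium change the climb? For one polar case, going from the gas phase to the SMD (solvation model based on density) continuum model of acetonitrile at B3LYP-D3(BJ)/def2-SVP, in electronic energy, moves the barrier, counted from the reactant at its lowest located minimum, by 0.5 kcal/mol, which counts as about the same. The rearrangement ends with a -39.1 kcal/mol reaction energy in electronic energy between the separate, relaxed molecules of the two sides at ωB97M-V/def2-TZVP//B3LYP-D3(BJ)/def2-SVP in the gas phase.

How far have the bonds come at the top? Here bond orders are Wiberg bond orders in the IAO basis and charges are IAO charges, at B3LYP-D3(BJ)/def2-SVP. On the forming side, C1-C8 has covered 28% of the way to its product bond order at the transition state, and on the breaking side, O9-C3 has covered 45% of the way to its product bond order. O9-C3 is further along than C1-C8 at the transition state, and the path has a single stage. The calculation also returns a synchronicity of 0.77 at the transition state, and on average the two forming and breaking bonds stand at 36% of their change in bond order at the transition state. As to where the saddle point lies between the two ends, the blind forecast that the transition state would be central does not hold: this is an early transition state.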